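How far along its path does the saddle point of this step lie, and where does that place it among the steps of its class?

In `O=C(C(F)(F)F)[C:4]#[N+:5][S-:8].CC[C:6]#[C:2]C(=O)OC>>CC[c:6]1[c:4](C(=O)C(F)(F)F)[n:5][s:8][c:2]1C(=O)OC` the groups at the reacting atoms can be read straight off the drawing. C4 carries a trifluoroacetyl group: the ketone carbonyl carbon stands directly on C4, and the trifluoromethyl group stands on that carbonyl carbon. C4 is drawn triple-bonded to N5, which bears a formal positive charge. N5 is joined to S8, which bears a formal negative charge and has no other neighbour. In the second molecule C6 and C2 are joined by a triple bond, and neither atom carries hydrogen. C6 bears an ethyl group, whose methylene stands next to the reacting carbon. C2 bears a methyl ester, whose carbonyl carbon stands directly on C2.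

The step drawn here, read from left to right, is a 1,3-dipolar cycloaddition of a nitrile sulfide to an alkyne.

Two bonds form in this step, and none breaks. C4-C6 is the new bond between the nitrile sulfide's carbon and the ethyl-bearing carbon of the alkyne. S8-C2 is the new bond between the terminal sulfur and the ester-bearing carbon of the alkyne. C4-N5 and C6-C2, both drawn triple on the left, stand as ring bonds on the right. The product is an isothiazole, a five-membered ring of three carbons, one nitrogen and one sulfur. Its ring runs C6, C4, N5, S8, C2 and closes back on C6. The formal charges drawn on N5 and S8 are absent from the product, and neither of these two atoms carries a substituent there. Each group stays on the atom that bore it: the trifluoroacetyl group on C4, the ethyl group on C6, the methyl ester on C2. The three substituted ring carbons thus stand in a row, with the ethyl-bearing C6 in the middle, C4 bonded to N5 and C2 bonded to S8. The product holds every atom of both starting molecules.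

How far a bond has come means the share that it has made of its change in Wiberg bond order between the path's two ends; energies are electronic, at B3LYP-D3(BJ)/def2-SVP, in the gas phase, counted from the complex of the two partners. 9.4 kcal/mol up to the saddle point, -82.5 kcal/mol from end to end of the path. At the saddle point C4-C6 measures 2.50 Å (bond order 0.17) and S8-C2 measures 2.67 Å (bond order 0.18). 15%: so far, on the mean, the two forming bonds have come at the saddle point; over 205 steps of the class, computed alike, the median is 18%, and the middle eight tenths run from 16% to 20%: this step lies at the lower edge of that span, within a point of its end. Of these steps the half with a reaction energy of -75.4 kcal/mol or under has its saddle points at a median of 17%, the other half at 19%: in this class the bonds have come less far at the saddle points of the more downhill steps; this step is of the more downhill half. Its class beside two others computed alike, in the order of their median reaction energies; each gives that median and the median of how far the bonds have come at the saddle points: this step's own class, 205 steps: -75.4 kcal/mol, 18%; 434 steps of the kind a 1,3-dipolar cycloaddition of an azide to an alkene: -21.0 kcal/mol, 35%; 158 steps of the kind a loss of carbon monoxide from a furan-2,3-dione to an alpha-oxoketene: +18.8 kcal/mol, 69%. On a next step of this step's class allow for 2 points to either side of the class's median: eight of ten or more of its steps lie within that; less far the more downhill that next step is. With the geometries unchanged, a better level, ωB97M-V/def2-TZVP, gives this step a reaction energy of -94.9 kcal/mol. At ωB97M-V/def2-TZVP the median reaction energy for this step's class would be about -83 kcal/mol in place of -75.4 kcal/mol.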